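What can be read off the drawing before any energy is known? The diene `[CH2:3]=[CH:6]/[CH:2]=[CH:8]/OC` carries a methoxy group on C8, at one end of the chain C8, C2, C6, C3. The partner `C=CC(=O)[CH:7]=[CH2:4]` has a carbonyl group next to C7, and C4 is its methylene end. Two bonds form, C3-C7 and C8-C4, and the product `C=CC(=O)[C@@H:7]1[CH2:3][CH:6]=[CH:2][C@@H:8](OC)[CH2:4]1` holds a six-membered ring. The bond C6-C2 rises to a double bond, while C3-C6, C2-C8 and C7-C4 each drop to a single bond. The path in question is the exo one, with the enone s-cis.

How high should the climb be? The forecaster reasoned that the methoxy group pushes electron density toward C3 and that the carbonyl group pulls density from C4. It reasoned that this polarization should bring the barrier below that of an unsubstituted pair. For the reaction energy, the forecaster argued that two pi bonds are traded for two sigma bonds in an unstrained ring, so the step should release much energy.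

A number needs its convention: what follows is electronic energy at ωB97M-V/def2-TZVP on geometries from B3LYP-D3(BJ)/def2-SVP in the gas phase wherever nothing else is named, with each barrier counted from the separated molecules. For this saddle point the calculation gives a 16.7 kcal/mol barrier in electronic energy above the separated molecules at ωB97M-V/def2-TZVP//B3LYP-D3(BJ)/def2-SVP in the gas phase. On the height of the climb, the blind forecast of 16.0 kcal/mol for the barrier in electronic energy above the separated molecules at ωB97M-V/def2-TZVP//B3LYP-D3(BJ)/def2-SVP in the gas phase was 0.7 kcal/mol too low, which counts as a hit. The blind forecast of -37.0 kcal/mol for the reaction energy in electronic energy between the separate, relaxed molecules of the two sides at ωB97M-V/def2-TZVP//B3LYP-D3(BJ)/def2-SVP in the gas phase was 6.2 kcal/mol too high.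

What does the kind of energy do to the same saddle point? With vibrations included, going from electronic energy to electronic energy with zero-point energy at B3LYP-D3(BJ)/def2-SVP in the gas phase raises the barrier, counted from the separated molecules, by 1.4 kcal/mol. One step on, going from electronic energy to enthalpy at B3LYP-D3(BJ)/def2-SVP in the gas phase moves the barrier, counted from the separated molecules, by 0.7 kcal/mol, which counts as about the same. The free energy comes next: going from electronic energy to free energy (harmonic, 1 atm) at B3LYP-D3(BJ)/def2-SVP in the gas phase raises the barrier, counted from the separated molecules, by 13.9 kcal/mol. With the soft vibrations treated differently, going from electronic energy to free energy (low modes after Grimme, 1 atm) at B3LYP-D3(BJ)/def2-SVP in the gas phase raises the barrier, counted from the separated molecules, by 14.7 kcal/mol. The standard state of a free energy for dissolved species is a fixed concentration of one mole per litre for each species, in place of a fixed gas pressure. Under that convention the computed value is a 28.7 kcal/mol barrier in free energy (harmonic, 1 M) above the separated molecules at ωB97M-V/def2-TZVP//B3LYP-D3(BJ)/def2-SVP in the gas phase.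

What if the geometries stay and the level changes? Side by side, on the geometries optimised at B3LYP-D3(BJ)/def2-SVP, the saddle point's and those of the minima on both sides, the barrier in electronic energy above the separated molecules in the gas phase comes to 10.6 kcal/mol at B3LYP-D3(BJ)/def2-SVP, 10.0 kcal/mol at B3LYP-D3(BJ)/6-31G(d), 14.0 kcal/mol at M06-2X/6-311+G(d,p), 15.7 kcal/mol at M06-2X/def2-TZVP and 16.7 kcal/mol at ωB97M-V/def2-TZVP. And a surrounding medium? For acetonitrile, going from the gas phase to the SMD (solvation model based on density) continuum model of acetonitrile at B3LYP-D3(BJ)/def2-SVP, in electronic energy, raises the barrier, counted from the separated molecules, by 1.3 kcal/mol. For toluene, going from the gas phase to the SMD (solvation model based on density) continuum model of toluene at B3LYP-D3(BJ)/def2-SVP, in electronic energy, moves the barrier, counted from the separated molecules, by 0.8 kcal/mol, which counts as about the same.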